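Two bonds have to be made in `O=C(C(F)(F)F)/[CH:5]=[S+:2]/[O-:9].FC[C:7]#[CH:4]>>O=C(C(F)(F)F)[C@@H:5]1[S:2][O:9][C:7](CF)=[CH:4]1`: C5-C4 and O9-C7 form. Does anything have to be broken? As drawn, no bond is lost outright: C5-S2 drops to a single bond, and C4-C7 is triple in the alkyne and double in the product. The drawn product holds a ring of five atoms, running through C5, S2, O9, C7 and C4. The carbonyl group with its trifluoromethyl group stays on C5, and the fluoromethyl group stands on C7.

As drawn, from left to right, this step is a 1,3-dipolar cycloaddition of a sulfine (a thiocarbonyl oxide) to an alkyne. This sulfine has two forms, and this step starts from the one with the larger group on carbon across from the oxygen; its barrier and reaction energy count from that form alone.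

Where was the geometry found? The saddle point and the minima on both sides were optimised at B3LYP-D3(BJ)/def2-SVP in the gas phase, and every other level here is a single point on those geometries. At the saddle point the reacting atoms form a ring of five atoms, and the arrangement is s-cis: the non-reacting carbonyl group on C5 has its oxygen on the same side of its bond to C5 as the double bond C5-S2.

Three things have to be known. How high is the barrier at the level of the geometry? What do the other levels make of this same saddle point? And how far does each of their values stand from the first?

Unless something else is named, an energy here is an electronic energy at B3LYP-D3(BJ)/def2-SVP in the gas phase and a barrier is counted from the separated molecules. The saddle point carries an 8.3 kcal/mol barrier above the separated molecules, in electronic energy at B3LYP-D3(BJ)/def2-SVP in the gas phase.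

Keep the geometry and change the basis set alone: what then? The first single point brings a 7.6 kcal/mol barrier above the separated molecules, in electronic energy at B3LYP-D3(BJ)/6-31G(d)//B3LYP-D3(BJ)/def2-SVP in the gas phase. The second brings a 16.6 kcal/mol barrier above the separated molecules, in electronic energy at B3LYP-D3(BJ)/def2-TZVP//B3LYP-D3(BJ)/def2-SVP in the gas phase.

What do the remaining three levels give? The calculation has an 11.5 kcal/mol barrier above the separated molecules, in electronic energy at M06-2X/6-31G(d)//B3LYP-D3(BJ)/def2-SVP in the gas phase. Next comes a 13.7 kcal/mol barrier above the separated molecules, in electronic energy at M06-2X/6-311+G(d,p)//B3LYP-D3(BJ)/def2-SVP in the gas phase. The last of the three brings a 19.7 kcal/mol barrier above the separated molecules, in electronic energy at M06-2X/def2-TZVP//B3LYP-D3(BJ)/def2-SVP in the gas phase.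

What about the far end of the path, the product itself? Now the reaction energies, level by level in the same order. The step starts this list with a reaction energy that comes to -66.2 kcal/mol between the separate, relaxed molecules of the two sides, in electronic energy at B3LYP-D3(BJ)/def2-SVP in the gas phase. Next comes a reaction energy that comes to -64.6 kcal/mol between the separate, relaxed molecules of the two sides, in electronic energy at B3LYP-D3(BJ)/6-31G(d)//B3LYP-D3(BJ)/def2-SVP in the gas phase. Then stands a reaction energy that comes to -47.7 kcal/mol between the separate, relaxed molecules of the two sides, in electronic energy at B3LYP-D3(BJ)/def2-TZVP//B3LYP-D3(BJ)/def2-SVP in the gas phase. The remaining levels open with a reaction energy that comes to -71.1 kcal/mol between the separate, relaxed molecules of the two sides, in electronic energy at M06-2X/6-31G(d)//B3LYP-D3(BJ)/def2-SVP in the gas phase. After it comes a reaction energy that comes to -65.7 kcal/mol between the separate, relaxed molecules of the two sides, in electronic energy at M06-2X/6-311+G(d,p)//B3LYP-D3(BJ)/def2-SVP in the gas phase. The list closes with a reaction energy that comes to -55.4 kcal/mol between the separate, relaxed molecules of the two sides, in electronic energy at M06-2X/def2-TZVP//B3LYP-D3(BJ)/def2-SVP in the gas phase.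

That leaves the third question, asked of the barrier alone and level by level. To begin, from B3LYP-D3(BJ)/def2-SVP to B3LYP-D3(BJ)/6-31G(d)//B3LYP-D3(BJ)/def2-SVP the barrier, counted from the separated molecules, moves by 0.7 kcal/mol: the two values count as about the same; both barriers are in electronic energy in the gas phase. Next, from B3LYP-D3(BJ)/def2-SVP to B3LYP-D3(BJ)/def2-TZVP//B3LYP-D3(BJ)/def2-SVP the barrier, counted from the separated molecules, rises by 8.3 kcal/mol; both barriers are in electronic energy in the gas phase. Among the remaining three, from B3LYP-D3(BJ)/def2-SVP to M06-2X/6-31G(d)//B3LYP-D3(BJ)/def2-SVP the barrier, counted from the separated molecules, rises by 3.2 kcal/mol; both barriers are in electronic energy in the gas phase. Then, from B3LYP-D3(BJ)/def2-SVP to M06-2X/6-311+G(d,p)//B3LYP-D3(BJ)/def2-SVP the barrier, counted from the separated molecules, rises by 5.4 kcal/mol; both barriers are in electronic energy in the gas phase. For the last level, from B3LYP-D3(BJ)/def2-SVP to M06-2X/def2-TZVP//B3LYP-D3(BJ)/def2-SVP the barrier, counted from the separated molecules, rises by 11.4 kcal/mol; both barriers are in electronic energy in the gas phase.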